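`CC(=O)c1cccc([C:9]#[N+:2][S-:7])c1.Br[C:4]#[CH:6]`

Let us start at the board with what hangs on the reacting atoms. C9 carries the aryl ring, and that ring holds an acetyl group meta to C9. N2 stands between C9 and S7, with a formal positive charge on N2 and a formal negative charge on S7. On the other molecule, C4 carries the bromine and C6 carries the hydrogen.

Written out, we have `CC(=O)c1cccc([C:9]#[N+:2][S-:7])c1.Br[C:4]#[CH:6]>>CC(=O)c1cccc(-[c:9]2[n:2][s:7][cH:6][c:4]2Br)c1`. As drawn, from left to right, this step is a 1,3-dipolar cycloaddition of a nitrile sulfide to an alkyne. Two bonds form, C9-C4 and S7-C6. The product has a five-membered ring holding nitrogen and sulfur, and we see the bromine on the carbon next to the one with the aryl ring.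

The forecaster pictured a high-energy dipole with a weak nitrogen-sulfur pi interaction. It reasoned that the addition should then be facile, with a low barrier. The forecaster argued that two strong sigma bonds and a stabilised new ring should give a strongly downhill reaction.

Before any number we fix our terms: unless something else is named, an energy here is an electronic energy at ωB97M-V/def2-TZVP on geometries from B3LYP-D3(BJ)/def2-SVP in the gas phase, and a barrier is counted from the separated molecules. The climb from the two molecules to the saddle point comes out as a 10.7 kcal/mol barrier in electronic energy above the separated molecules at ωB97M-V/def2-TZVP//B3LYP-D3(BJ)/def2-SVP in the gas phase. On the height of that saddle point, the blind forecast of 11.0 kcal/mol for the barrier in electronic energy above the separated molecules at ωB97M-V/def2-TZVP//B3LYP-D3(BJ)/def2-SVP in the gas phase came out 0.3 kcal/mol too high, which counts as a hit.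

Now we walk through the kinds of energy. Zero-point energy is the vibrational energy that a molecule keeps even at absolute zero. With that term included, we write an 11.0 kcal/mol barrier in electronic energy with zero-point energy above the separated molecules at ωB97M-V/def2-TZVP//B3LYP-D3(BJ)/def2-SVP in the gas phase. Enthalpy comes next, with a 10.7 kcal/mol barrier in enthalpy above the separated molecules at ωB97M-V/def2-TZVP//B3LYP-D3(BJ)/def2-SVP in the gas phase. Passing to free energy, we meet a 22.0 kcal/mol barrier in free energy (harmonic, 1 atm) above the separated molecules at ωB97M-V/def2-TZVP//B3LYP-D3(BJ)/def2-SVP in the gas phase. The treatment of the low modes comes next, and we write a 22.9 kcal/mol barrier in free energy (low modes after Grimme, 1 atm) above the separated molecules at ωB97M-V/def2-TZVP//B3LYP-D3(BJ)/def2-SVP in the gas phase. Changing the standard state, we have a 20.1 kcal/mol barrier in free energy (harmonic, 1 M) above the separated molecules at ωB97M-V/def2-TZVP//B3LYP-D3(BJ)/def2-SVP in the gas phase. The same change with the low modes treated after Grimme gives a 21.0 kcal/mol barrier in free energy (low modes after Grimme, 1 M) above the separated molecules at ωB97M-V/def2-TZVP//B3LYP-D3(BJ)/def2-SVP in the gas phase.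

So far we have counted from the separated molecules. We now ask from where else the count can start. The two molecules can meet in a complex, and from there we have a 17.5 kcal/mol barrier in electronic energy above the complex of the two partners at ωB97M-V/def2-TZVP//B3LYP-D3(BJ)/def2-SVP in the gas phase. The same zero, with the low modes after Grimme, carries an 18.3 kcal/mol barrier in free energy (low modes after Grimme, 1 atm) above the complex of the two partners at ωB97M-V/def2-TZVP//B3LYP-D3(BJ)/def2-SVP in the gas phase.

How far apart do the two zeros lie? Counted from the complex of the two partners the barrier in electronic energy at B3LYP-D3(BJ)/def2-SVP in the gas phase is 8.5 kcal/mol higher than counted from the separated molecules. One caution: in a basis of this size each partner borrows the other's basis functions once the two are close, which lowers the complex and the transition state by a few kcal/mol against the separated molecules (basis-set superposition).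

Now for where the step leads. We reach a -91.3 kcal/mol reaction energy in electronic energy between the separate, relaxed molecules of the two sides at ωB97M-V/def2-TZVP//B3LYP-D3(BJ)/def2-SVP in the gas phase. The blind forecast of -72.0 kcal/mol for the reaction energy in electronic energy between the separate, relaxed molecules of the two sides at ωB97M-V/def2-TZVP//B3LYP-D3(BJ)/def2-SVP in the gas phase came out 19.3 kcal/mol too high. We also have a -84.5 kcal/mol reaction energy in electronic energy between the minima at the two ends of the path at ωB97M-V/def2-TZVP//B3LYP-D3(BJ)/def2-SVP in the gas phase. We note a -75.8 kcal/mol reaction energy in electronic energy between the minima at the two ends of the path at B3LYP-D3(BJ)/def2-SVP in the gas phase.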